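`CC/[CH:7]=[S+:3]/[O-:4].CC(C)(C)[C:1]#[CH:2]`

The ring in which the bonds change has five atoms: C7, S3, O4, C1 and C2. They belong to two molecules, and the reaction as drawn joins them: `CC/[CH:7]=[S+:3]/[O-:4].CC(C)(C)[C:1]#[CH:2]>>CC[C@@H:7]1[S:3][O:4][C:1](C(C)(C)C)=[CH:2]1`. The step drawn here, read from left to right, is a 1,3-dipolar cycloaddition of a sulfine (a thiocarbonyl oxide) to an alkyne. This sulfine has two forms, and this step starts from the one with the larger group on carbon across from the oxygen; its barrier and reaction energy count from that form alone.

The sulfine `CC/[CH:7]=[S+:3]/[O-:4]` supplies three of the ring atoms. C7 bears an ethyl group and one hydrogen and is doubly bonded to S3. S3 carries the formal positive charge, and O4, singly bonded to S3, carries the formal negative charge. The alkyne `[CH:2]#[C:1]C(C)(C)C` supplies the other two ring atoms. C1 bears a tert-butyl group, C2 bears a hydrogen, and a triple bond joins C1 to C2. Comparing the two sides of the reaction, two bonds form: C7-C2 joins the sulfine carbon to the alkyne carbon that bears the hydrogen, and O4-C1 joins the oxygen to the alkyne carbon that bears the tert-butyl group. C7-S3 drops to a single bond. The product `CC[C@H:7]1[CH:2]=[C:1](C(C)(C)C)[O:4][S:3]1` is a five-membered ring without formal charges. In it, S3 is bonded to C7 and O4, a double bond links C1 and C2, and C7 is a stereocentre that keeps its ethyl group.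

What remains open is the energy along this path and the timing of C7-C2 and O4-C1. Unless something else is named, an energy here is an electronic energy at B3LYP-D3(BJ)/def2-SVP in the gas phase and a barrier is counted from the complex of the two partners. By bond order is meant the Wiberg bond order in the IAO basis.

The atoms to look at along the path are C7 with C2 and O4 with C1. 2% of the way along the stretch of the path in which the bonds change, the electronic energy at B3LYP-D3(BJ)/def2-SVP in the gas phase lies 9.0 kcal/mol above the complex of the two partners; C7-C2 measures 2.59 Å (bond order 0.07), O4-C1 measures 2.70 Å (0.05).

Where does the transition state lie? The transition state lies at 34% of the stretch of the path in which the bonds change. The calculation finds a barrier of 16.4 kcal/mol above the complex of the two partners, in electronic energy at B3LYP-D3(BJ)/def2-SVP in the gas phase. The same saddle point carries a barrier of 23.6 kcal/mol above the complex of the two partners, in electronic energy at ωB97M-V/def2-TZVP//B3LYP-D3(BJ)/def2-SVP in the gas phase.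

Do C7-C2 and O4-C1 change together or one after the other? Along the path O4-C1 lags behind C7-C2. How far apart on the path do these two bonds make their change? C7-C2 has made half of its change by 40% of the stretch of the path in which the bonds change, and O4-C1 has made half of its change by 59% of that stretch. The path runs in one stage.

The next point to look at concerns the same pairs of atoms, C7 with C2 and O4 with C1. 74% of the way along the stretch of the path in which the bonds change, the electronic energy at B3LYP-D3(BJ)/def2-SVP in the gas phase lies 12.5 kcal/mol below the complex of the two partners; C7-C2 measures 1.60 Å (bond order 0.94), O4-C1 measures 1.89 Å (0.70). The path goes on beyond the point at 74% of that stretch: the energy there is still 47.3 kcal/mol above the minimum at the product end of the path. Overall, the calculation gives a reaction energy that comes to -59.8 kcal/mol between the minima at the two ends of the path, in electronic energy at B3LYP-D3(BJ)/def2-SVP in the gas phase. Oxidised sulfur needs a larger basis than def2-SVP. B3LYP-D3(BJ)/def2-SVP puts this step's reaction energy too low: on the same geometries ωB97M-V/def2-TZVP gives -50.6 kcal/mol.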